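The forecaster's first thought was of what the two structures would become. As drawn, the reaction is `COC[C:4](=[O:7])[CH:1]=[C:5]=[O:2].C[C:3]#[C:6]C>>COC[c:4]1[o:7][c:3](C)[c:6](C)[c:5](=[O:2])[cH:1]1`. As drawn, from left to right, this step is a [4+2] cycloaddition of an alpha-oxoketene with an alkyne to a 4H-pyran-4-one. Partner A is `COC[C:4](=[O:7])[CH:1]=[C:5]=[O:2]`, which bears C1, O2, C4, C5 and O7, and partner B is `C[C:3]#[C:6]C`, which bears C3 and C6.

The drawing can be read atom by atom. C4 carries the methoxymethyl group and the carbonyl oxygen O7, and it is joined to C1. C1 is doubly bonded to C5, and C5 is doubly bonded to O2, which makes C5 the ketene carbon. C3 and C6 are the alkyne carbons, and each bears a methyl group. Two bonds form, O7-C3 and C5-C6, so a ring of six atoms closes through O7, C3, C6, C5, C1 and C4.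

The forecaster judged the ketene carbon C5 to be very electrophilic and open to attack. It expected C5 to engage the alkyne first and most deeply, so C5-C6 should be fairly short at the transition state. O7 was thought to be a weak, hard nucleophile. The forecaster expected O7-C3 to lag behind and to stay long at that point. The barrier was weighed from both sides. The forecaster reasoned that the ketene was highly reactive and that the alkyne was an unactivated, stiff partner that would have to bend toward the ring. It reasoned that the two molecules would lose translational and rotational freedom on joining. Those opposing pulls should fix the height of the climb from the complex of the two molecules. As for the look of the transition state, the forecaster pictured one bond advanced and the other just started, on the way to a product lying downhill. It concluded that the transition state should stand neither early nor late but midway along the path.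

The calculation can speak next to the distances. For the new carbon-carbon bond, the optimised structure has a C5-C6 distance of 1.95 Å at the transition state. The forecast of 2.05 Å for C5-C6 is 0.10 Å longer than the calculated value and counts as a hit. The new carbon-oxygen bond comes with an O7-C3 distance of 2.35 Å. The forecast of 2.55 Å for O7-C3 is 0.20 Å longer than the calculated value. The closed ring has a C5-C6 distance of 1.48 Å at the product end of the path and an O7-C3 distance of 1.37 Å.

Distances alone leave open how far the bonding has come. Bond orders are Wiberg bond orders in the IAO basis and charges are IAO charges, at B3LYP-D3(BJ)/def2-SVP. The saddle point carries a C5-C6 bond order of 0.43 at the transition state and an O7-C3 bond order of 0.12. C5-C6 stands at 41% of its change in bond order, and O7-C3 stands at 12% of its change in bond order. On average the two forming bonds stand at 26% of their change in bond order. As to the place of this structure on the path, the blind forecast that the transition state would be central does not hold: the transition state is early. Along the path O7-C3 lags behind C5-C6, and along the path the bonds change in one stage.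

The atoms of the old framework belong to the same account. Partner A shows a C4-C1 bond order of 1.23 at the transition state, an O7-C4 bond order of 1.62 and a C1-C5 bond order of 1.41. The ketene end has a C5-O2 bond order of 1.86, and the alkyne unit has a C3-C6 bond order of 2.33. Charge passes between the two molecules on the way up: partner B has given up 0.27 e of charge at the transition state, and partner A has taken up 0.27 e of charge at the transition state. The frontier orbitals of the separate partners give the direction of that flow a context, for the gap from the HOMO of partner B to the LUMO of partner A at B3LYP-D3(BJ)/def2-SVP, 5.1 eV, is smaller than the gap from the HOMO of partner A to the LUMO of partner B at B3LYP-D3(BJ)/def2-SVP, 8.4 eV.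

The energies remain. Energies are given in free energy (harmonic, 1 M) at ωB97M-V/def2-TZVP//B3LYP-D3(BJ)/def2-SVP in the gas phase, unless something else is named, and a barrier is counted from the complex of the two partners. For the whole step the calculation gives a reaction energy in free energy (harmonic, 1 M) between the minima at the two ends of the path at ωB97M-V/def2-TZVP//B3LYP-D3(BJ)/def2-SVP in the gas phase that comes to -39.7 kcal/mol. The climb to the transition state comes out as a barrier of 31.3 kcal/mol in free energy (harmonic, 1 M) above the complex of the two partners at ωB97M-V/def2-TZVP//B3LYP-D3(BJ)/def2-SVP in the gas phase. The blind forecast of 24.0 kcal/mol for the barrier in free energy (harmonic, 1 M) above the complex of the two partners at ωB97M-V/def2-TZVP//B3LYP-D3(BJ)/def2-SVP in the gas phase lies 7.3 kcal/mol under the calculated value.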